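`COc1cccc[c:2]1[O:1][C:6](SC)=[S:7]>>COc1cccc[c:2]1[S:7][C:6](SC)=[O:1]`

`CS[C:6](=[S:7])[O:1][c:2]1ccccc1C(F)F>>CS[C:6]([S:7][c:2]1ccccc1C(F)F)=[O:1]`

As drawn, from left to right, either reaction is a 1,3 shift of an aryl group from oxygen to sulfur in O-aryl thiono compounds.

What stays the same in both reactions is the reacting core, and its labels run alike in the methoxy member and the difluoromethyl member. Each reactant has a benzene ring whose carbon C2 carries O1. O1 is joined to C6, and C6 is double-bonded to S7 and single-bonded to a second sulfur atom, which bears a methyl group. In both members C2-S7 forms and C2-O1 breaks. O1-C6 rises to a double bond, and C6-S7 drops to a single bond. The one group that is changed is the ring substituent: the methoxy member carries a methoxy group and the difluoromethyl member a difluoromethyl group, each on the ring carbon next to C2. The group thus stands on a neighbour of a reacting atom, and no bond of the group itself changes in the drawing. The remaining ring positions carry hydrogen in both members. Each product has S7 on C2, and S7 is joined to C6. C6 is double-bonded to O1 and still holds the sulfur atom with its methyl group.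

Each structure is optimised at B3LYP-D3(BJ)/def2-SVP, and the harmonic frequencies are computed on it at the same level; the numbers compared are barriers at B3LYP-D3(BJ)/def2-SVP in the gas phase; which barrier is the lower is said only for gaps over 1.0 kcal/mol; the zero of both barriers is the reactant at its lowest located minimum; the free energies are for 298.15 K, each molecule taken as an ideal gas at 1 atm.

The barriers in electronic energy are 41.5 kcal/mol for the methoxy member and 39.7 kcal/mol for the difluoromethyl member; the gap is 1.8 kcal/mol, and the lower barrier is the difluoromethyl member's.

In free energy the calculation gives 40.6 kcal/mol for the methoxy member and 38.4 kcal/mol for the difluoromethyl member; between the two lies a gap of 2.2 kcal/mol, the difluoromethyl member being the lower.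

With the change of the kind of energy the methoxy member's barrier moves by -0.9 kcal/mol and the difluoromethyl member's by -1.3 kcal/mol: the gap (the difluoromethyl member's barrier less the methoxy member's) goes from -1.8 kcal/mol to -2.2 kcal/mol and so moves by 0.4 kcal/mol.

Over 160 counted pairs, made of 145 reactions of this class, by size, the median move is 1.4 kcal/mol for a barrier and 0.3 kcal/mol for a gap, and eight gaps of ten move by 0.5 kcal/mol or less; of the 41 pairs whose gap is called in electronic energy, the order in free energy is the same in 29, the reverse in none and too close to call in 12; the class's count takes in this pair too.

If a further pair of this class is in question, the estimate of the gap in free energy is the gap in electronic energy, to within 0.5 kcal/mol in eight cases of ten; a barrier by itself moves by 1.4 kcal/mol in the median, at least twice as far as a gap (0.3 kcal/mol); none of these numbers says how accurate the harmonic treatment is.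

This pair's gap moves by 0.4 kcal/mol, within the allowance of 0.5 kcal/mol; and the order stands: the lower barrier is the difluoromethyl member's in electronic energy and in free energy.

How often such an estimate holds was counted on some computed cases of the class; for further cases it may hold less often.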